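`COc1ccc([C:7]2=[CH:6][C@@:10]3(F)[C:9](=O)[O:8][C@@H:2]2[CH:11]=[CH:1]3)cc1`

I start with the atoms as drawn. C10 carries a fluorine and is bonded to C9, the carbonyl carbon of the lactone bridge. C2 carries a hydrogen and is bonded to O8, the ring oxygen of that bridge. One neighbour of C2 is C7, which bears the methoxyphenyl group and shares a double bond with C6. The other neighbour of C2 is C11, which shares a double bond with C1.

Here is the reaction: `COc1ccc([C:7]2=[CH:6][C@@:10]3(F)[C:9](=O)[O:8][C@@H:2]2[CH:11]=[CH:1]3)cc1>>O=[C:9]=[O:8].COc1ccc(-[c:7]2[cH:2][cH:11][cH:1][c:10](F)[cH:6]2)cc1`.

As drawn, from left to right, this step is a retro-Diels-Alder loss of carbon dioxide from the bicyclic adduct of a 2-pyrone and an alkyne.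

Two bonds break, C10-C9 and C2-O8. C9 and O8 leave as carbon dioxide. The atoms left behind form the fluoroarene with its methoxyphenyl group. Those two breaking bonds are what I will watch.

The forecaster pictured one concerted stage with no intermediate. It reasoned that stretching C2-O8 would give C2 cationic character, spread over both double bonds and, it mistakenly thought, onto the methoxyphenyl ring; resonance carries that charge to C6 and C1, not to C7 or its aryl group. The forecaster thought O8 could hold negative charge in a carboxylate-like fragment. Stretching C10-C9 would instead put negative character on the fluorinated C10 and acylium character on C9. The forecaster judged that polarisation less favourable. It concluded that C2-O8 would change before C10-C9. The forecaster thought the step strongly exothermic, and it expected an early transition state from that. The forecaster reasoned that the fluorine on C10 and, on its mistaken premise about the spread of charge, the aryl group on C7 would both help the charge separation, and it judged the barrier with that in mind.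

Now I walk the path from the reactant end. The level is B3LYP-D3(BJ)/def2-SVP in the gas phase and the energies are given in electronic energy, unless something else is named; a barrier is counted from the minimum at the reactant end of the path. Bond orders are Wiberg bond orders in the IAO basis.

How many stages does the path have? The blind forecast that the path would run in one stage holds: the path runs in one stage.

Where does the transition state lie? The transition state comes at 34% of the stretch of the path in which the bonds change.

I look at C10-C9 and C2-O8 there. At 34% of the stretch of the path in which the bonds change the electronic energy at B3LYP-D3(BJ)/def2-SVP in the gas phase is 14.0 kcal/mol above the minimum at the reactant end of the path, with C10-C9 at 1.77 Å (bond order 0.60), C2-O8 at 1.90 Å (0.47).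

Do the two bonds change together or one after the other? The blind forecast that C2-O8 would change before C10-C9 along the path has the numbers leaning in its favour: they put C2-O8 ahead at the transition state, though not by enough on every measure for a firm call.

Next, the position of the saddle point. The blind forecast that the transition state would be early holds: the two breaking bonds have made 39% of their change in bond order at the transition state, on average: by that measure (under 40% early, over 60% late) it is early; where it lies on the way, in per cent of the stretch, is another measure.

How high is the climb? The calculation gives an 18.7 kcal/mol barrier in electronic energy above the minimum at the reactant end of the path at ωB97M-V/def2-TZVP//B3LYP-D3(BJ)/def2-SVP in the gas phase. Beside it stands a 14.0 kcal/mol barrier in electronic energy above the minimum at the reactant end of the path at B3LYP-D3(BJ)/def2-SVP in the gas phase. The blind forecast of 24.0 kcal/mol for the barrier in electronic energy above the minimum at the reactant end of the path at B3LYP-D3(BJ)/def2-SVP in the gas phase lies 10.0 kcal/mol over the calculated value.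

I read C10-C9 and C2-O8 again at the next point. At 98% of the stretch of the path in which the bonds change the electronic energy at B3LYP-D3(BJ)/def2-SVP in the gas phase is 26.8 kcal/mol below the minimum at the reactant end of the path, with C10-C9 at 2.38 Å (bond order 0.07), C2-O8 at 2.34 Å (0.03).

The point at 98% of that stretch is not the path's end: its energy stands 29.7 kcal/mol above the minimum at the product end of the path. The step has a reaction energy of -56.5 kcal/mol in electronic energy between the minima at the two ends of the path at B3LYP-D3(BJ)/def2-SVP in the gas phase.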